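The forecaster in this case could see the drawn structures, the bonds that change, the level, the medium and what was asked; it could see no number of the calculation, neither an energy nor a length nor a bond order. The reaction as drawn is `C[C:6](C)(C)[B:5]1OCCO1.C[C:8](=[O:9])[OH:3]>>C[CH:6](C)C.C[C:8]([O:9][B:5]1OCCO1)=[O:3]`. The step drawn here, read from left to right, is a protonolysis of a carbon-boron bond by a carboxylic acid through a six-membered ring. Partner A is `C[C:6](C)(C)[B:5]1OCCO1`, which bears B5 and C6, and partner B is `C[C:8](=[O:9])[OH:3]`, which bears O3, H3, C8 and O9.

In partner A, B5 carries C6, a carbon with three methyl groups, and belongs to a five-membered ring with two oxygen atoms. In partner B, C8 carries a methyl group, a double bond to O9 and a single bond to O3, and O3 carries H3. As drawn, B5-O9 and C6-H3 form, while B5-C6 and H3-O3 break.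

The forecaster reasoned that the ring oxygens would donate lone pairs into the empty orbital on B5 and lessen its Lewis acidity. It reasoned that the first coordination of O9 would be weak and that B5 would be pulled toward tetrahedral geometry only at the transition state. The forecaster argued that the tertiary carbon C6 would take on carbanion-like character only at a cost. The forecaster judged the acid to be only a moderate one. It guessed a figure for the barrier above the complex on these three counts.

The forecaster expected B5-C6 to be clearly stretched at the transition state. It expected C6-H3 to be still beyond its final length. The forecaster reasoned that the main difficulty would lie in building negative charge on C6 and in bringing H3 close to it. The forecaster concluded that the transition state would be late. It expected bond breaking to be advanced and B5 to be already largely bound to O9.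

Now the energies. The level is ωB97M-V/def2-TZVP//B3LYP-D3(BJ)/def2-SVP in the gas phase and the energies are given in electronic energy, unless something else is named; a barrier is counted from the complex of the two partners. Over the whole path the calculation finds a reaction energy of -14.2 kcal/mol in electronic energy between the minima at the two ends of the path at ωB97M-V/def2-TZVP//B3LYP-D3(BJ)/def2-SVP in the gas phase. For the climb itself it gives a 41.2 kcal/mol barrier in electronic energy above the complex of the two partners at ωB97M-V/def2-TZVP//B3LYP-D3(BJ)/def2-SVP in the gas phase. The blind forecast of 36.0 kcal/mol for the barrier in electronic energy above the complex of the two partners at ωB97M-V/def2-TZVP//B3LYP-D3(BJ)/def2-SVP in the gas phase came out 5.2 kcal/mol too low.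

At the transition state the reacting atoms form a ring of six atoms. Against B5-C6 at 1.58 Å at the reactant end of the path, the path reaches B5-C6 at 1.91 Å at the transition state. The forecast of 2.05 Å for B5-C6 came out 0.14 Å too long, which counts as a hit. Turning to the bond that H3 makes to carbon, the calculation sets C6-H3 at 1.10 Å at the product end of the path beside C6-H3 at 1.44 Å at the transition state. The forecast of 1.45 Å for C6-H3 came out 0.01 Å too long, which counts as a hit. Of the other two changing bonds, the optimised structure has B5-O9 at 1.55 Å and H3-O3 at 1.26 Å.

How far have the bonds come? By bond order is meant the Wiberg bond order in the IAO basis, by charge the IAO charge, at B3LYP-D3(BJ)/def2-SVP. Among the forming bonds the saddle point has B5-O9 with a bond order of 0.69 at the transition state and C6-H3 with a bond order of 0.30. Among the breaking bonds it has B5-C6 with a bond order of 0.55 and H3-O3 with a bond order of 0.41. Within the carboxyl group the computed structure has O3-C8 with a bond order of 1.47 and C8-O9 with a bond order of 1.34. Measured against the two ends of the path, B5-O9 has made 68% of its change in bond order, and C6-H3 has made 32% of its change in bond order. For the breaking pair, B5-C6 has made 42% of its change in bond order, and H3-O3 has made 45% of its change in bond order. Along the path the bonds change in one stage. On average the four forming and breaking bonds stand at 47% of their change in bond order at the transition state. The blind forecast that the transition state would be late does not hold: this is a central transition state.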